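Look at what sits on the reacting atoms in `Cl[C:9]1=[CH:8][CH:6]=[CH:7]C1.FC(F)C[CH:2]=[O:1]>>FC(F)C[C@H:2]1[C@@:9]2(Cl)C[C@H:7]([CH:6]=[CH:8]2)[O:1]1`. On the left you have a five-membered ring. C9 carries the chlorine and is double-bonded to C8, while C7 carries one hydrogen and is double-bonded to C6. A methylene group links C7 and C9 and closes the ring. In the second molecule, C2 is the carbonyl carbon, with one hydrogen and a methylene group that leads on to the difluoromethyl group, and O1 is its oxygen.

What has to change? C9-C2 forms and C7-O1 forms, two new bonds in all. C2-O1 drops to a single bond. C9-C8 and C6-C7 each drop to a single bond, and C8-C6 rises to a double bond. As drawn, from left to right, this step is a hetero-Diels-Alder reaction of a diene with a heterodienophile. At the saddle point the reacting atoms form a ring of six atoms, and the shape is exo.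

Where does that saddle point come from? It was optimised at B3LYP-D3(BJ)/def2-SVP, along with the minima on both sides, and every other level you meet today is a single point on those geometries. Two questions are now open for you. How high is the barrier at the geometry's own level? And how far does the number differ from level to level?

What follows is electronic energy at B3LYP-D3(BJ)/def2-SVP in the gas phase, with each barrier counted from the separated molecules, wherever nothing else is named. The calculation gives a barrier of 16.2 kcal/mol at B3LYP-D3(BJ)/def2-SVP in the gas phase, in electronic energy, above the separated molecules. For the step as a whole you find a -12.0 kcal/mol reaction energy at B3LYP-D3(BJ)/def2-SVP in the gas phase, in electronic energy, between the separate, relaxed molecules of the two sides.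

Now take the same structures to the next level. What do you read for the barrier? You read a barrier of 17.6 kcal/mol at M06-2X/6-31G(d)//B3LYP-D3(BJ)/def2-SVP in the gas phase, in electronic energy, above the separated molecules. And the shift? With B3LYP-D3(BJ)/def2-SVP as the reference, M06-2X/6-31G(d)//B3LYP-D3(BJ)/def2-SVP gives a barrier, counted from the separated molecules, that is 1.4 kcal/mol higher, in electronic energy in the gas phase. The two sides of the reaction are separated by a -18.7 kcal/mol reaction energy at M06-2X/6-31G(d)//B3LYP-D3(BJ)/def2-SVP in the gas phase, in electronic energy, between the separate, relaxed molecules of the two sides.

One level remains, again on those same geometries. For the saddle point you now have a barrier of 20.9 kcal/mol at ωB97X-D/6-311+G(d,p)//B3LYP-D3(BJ)/def2-SVP in the gas phase, in electronic energy, above the separated molecules. What is the shift this time? With B3LYP-D3(BJ)/def2-SVP as the reference, ωB97X-D/6-311+G(d,p)//B3LYP-D3(BJ)/def2-SVP gives a barrier, counted from the separated molecules, that is 4.7 kcal/mol higher, in electronic energy in the gas phase. And for the reaction as a whole, you end with a -12.7 kcal/mol reaction energy at ωB97X-D/6-311+G(d,p)//B3LYP-D3(BJ)/def2-SVP in the gas phase, in electronic energy, between the separate, relaxed molecules of the two sides.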